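`CC(C)CC1([S@H+:5][SiH2-:4])CC1`

Three groups sit on the sulfur S5 of the reactant, a ring carbon, the hydrogen H5 and the silicon Si4, in the reaction as drawn: `CC(C)CC1([S@H+:5][SiH2-:4])CC1>>CC(C)CC1([S:5][SiH3:4])CC1`. As drawn, from left to right, this step is a shift of a hydrogen from sulfur to silicon in the Lewis adduct of a silylene with a single thiol molecule, the second half of the insertion into the S-H bond, computed in the gas phase. S5 carries a formal positive charge and Si4 a formal negative charge, and Si4 bears two hydrogens beside its bond to S5. The ring carbon on S5 belongs to a three-membered ring and also bears a chain of one methylene joined to a carbon with two methyl groups. The S5-H5 bond breaks and the Si4-H5 bond forms. In the product `CC(C)CC1([S:5][SiH3:4])CC1`, S5 is neutral and bears the ring carbon and Si4, while Si4, neutral as well, bears three hydrogens, H5 among them. Electronic energies in the gas phase, barriers from the reactant at its lowest located minimum; both levels on geometries from B3LYP-D3(BJ)/def2-SVP. 15.3 kcal/mol at B3LYP-D3(BJ)/def2-SVP, 20.2 kcal/mol at ωB97M-V/def2-TZVP: this step's barrier moves by +4.9 kcal/mol between the two. The median move among 141 steps of its class computed alike is +3.7 kcal/mol; eight of ten of those steps lie between +2.9 kcal/mol and +4.8 kcal/mol: this step lies over the upper end of that span. Take what B3LYP-D3(BJ)/def2-SVP gives for the barrier of a next step computed alike, add the class's median, and the result estimates the ωB97M-V/def2-TZVP barrier within an allowance of 1.1 kcal/mol: in the class itself that held for eight of ten or more of the steps. Left as they are, this step's two barriers are 4.9 kcal/mol apart; the sum comes to 19.0 kcal/mol with the median, 1.2 kcal/mol away: outside the allowance. This step belongs to the 141 steps counted.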